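In `CC(C)Oc1cccc([C:9]2=[CH:7][C:2](=[O:4])[C:6](=[O:3])[O:8]2)c1` a five-membered ring holds O8, C9, C7, C2 and C6. C9 carries the aryl group, a benzene ring with an isopropoxy group meta to the point of attachment, and is double-bonded to C7, which bears one hydrogen. C2 and C6 are adjacent carbonyl carbons, with O4 on C2 and O3 on C6, and C6 is also bonded to the ring oxygen O8. The reaction as drawn is `CC(C)Oc1cccc([C:9]2=[CH:7][C:2](=[O:4])[C:6](=[O:3])[O:8]2)c1>>CC(C)Oc1cccc([C:9]([CH:7]=[C:2]=[O:4])=[O:8])c1.[C-:6]#[O+:3]`. The step drawn here, read from left to right, is a loss of carbon monoxide from a furan-2,3-dione to an alpha-oxoketene.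

Two bonds break, O8-C6 and C6-C2, and C6 leaves with O3 as carbon monoxide. O8-C9 rises to a double bond, C2-C7 rises to a double bond, C6-O3 rises to a triple bond, and C7-C9 drops to a single bond. On the product side, C9 carries O8 as a ketone oxygen, and C7 links it to C2, which stays bonded to O4.

The saddle point and the minima on both sides were optimised at B3LYP-D3(BJ)/def2-SVP, and each other level enters as a single point on those structures. How high is the barrier to this loss of two ring bonds, and how far does the number differ from level to level? What energy separates the two sides? What follows is electronic energy at B3LYP-D3(BJ)/def2-SVP in the gas phase wherever nothing else is named, with each barrier counted from the reactant at its lowest located minimum.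

The shifts come first, one functional after another and one basis set after another. In electronic energy in the gas phase, the change from B3LYP-D3(BJ)/def2-SVP to B3LYP/6-31G(d)//B3LYP-D3(BJ)/def2-SVP moves the barrier, counted from the reactant at its lowest located minimum, by 0.9 kcal/mol, which counts as about the same. With another basis set on that functional, in electronic energy in the gas phase, the change from B3LYP-D3(BJ)/def2-SVP to B3LYP/def2-SVP//B3LYP-D3(BJ)/def2-SVP moves the barrier, counted from the reactant at its lowest located minimum, by 0.1 kcal/mol, which counts as about the same. A different functional comes next, and in electronic energy in the gas phase, the change from B3LYP-D3(BJ)/def2-SVP to M06-2X/6-311+G(d,p)//B3LYP-D3(BJ)/def2-SVP moves the barrier, counted from the reactant at its lowest located minimum, by 0.2 kcal/mol, which counts as about the same. With another basis set on that functional, in electronic energy in the gas phase, the change from B3LYP-D3(BJ)/def2-SVP to M06-2X/def2-TZVP//B3LYP-D3(BJ)/def2-SVP moves the barrier, counted from the reactant at its lowest located minimum, by 0.8 kcal/mol, which counts as about the same. For the last level, in electronic energy in the gas phase, the change from B3LYP-D3(BJ)/def2-SVP to ωB97X-D/6-311+G(d,p)//B3LYP-D3(BJ)/def2-SVP moves the barrier, counted from the reactant at its lowest located minimum, by 0.9 kcal/mol, which counts as about the same.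

How high, then, is the barrier at each level? Keeping the structures of the saddle point and of the minima on both sides as B3LYP-D3(BJ)/def2-SVP gave them, the barrier in electronic energy above the reactant at its lowest located minimum in the gas phase is 29.5 kcal/mol at B3LYP-D3(BJ)/def2-SVP, 28.6 kcal/mol at B3LYP/6-31G(d), 29.6 kcal/mol at B3LYP/def2-SVP, 29.3 kcal/mol at M06-2X/6-311+G(d,p), 30.3 kcal/mol at M06-2X/def2-TZVP and 30.4 kcal/mol at ωB97X-D/6-311+G(d,p).

Now the reaction energies, beginning with the level of the optimisation and keeping the order of the barriers. The loss of carbon monoxide carries a reaction energy in electronic energy between the separate, relaxed molecules of the two sides at B3LYP-D3(BJ)/def2-SVP in the gas phase that comes to 23.5 kcal/mol. Next stand a reaction energy in electronic energy between the separate, relaxed molecules of the two sides at B3LYP/6-31G(d)//B3LYP-D3(BJ)/def2-SVP in the gas phase that comes to 20.6 kcal/mol and a reaction energy in electronic energy between the separate, relaxed molecules of the two sides at B3LYP/def2-SVP//B3LYP-D3(BJ)/def2-SVP in the gas phase that comes to 20.3 kcal/mol. Then come a reaction energy in electronic energy between the separate, relaxed molecules of the two sides at M06-2X/6-311+G(d,p)//B3LYP-D3(BJ)/def2-SVP in the gas phase that comes to 14.8 kcal/mol and a reaction energy in electronic energy between the separate, relaxed molecules of the two sides at M06-2X/def2-TZVP//B3LYP-D3(BJ)/def2-SVP in the gas phase that comes to 15.9 kcal/mol. The last entry is a reaction energy in electronic energy between the separate, relaxed molecules of the two sides at ωB97X-D/6-311+G(d,p)//B3LYP-D3(BJ)/def2-SVP in the gas phase that comes to 16.9 kcal/mol.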